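The amide link between the carbonyl carbon and the methylated nitrogen is the part that moves in both drawings, and you asked what it costs to turn it. Here they are: `c1(Cl)c(c(c(Cl)[c:5]([C:4](=[O:2])[N:6]([c:3]2ccc(OC)c(OC)c2)[CH3:1])n1)Cl)Cl`, compound P, and `Cc1ccc(-c2s[c:7]([N:9]([C:10]([c:12]3ccccc3)=[O:11])[CH3:8])nc2)cc1`, compound Q. The step, each time, is a turn about the bond from carbon to nitrogen in an N-aryl amide. In each, the nitrogen carries a methyl group and an aromatic ring, and the carbonyl carbon carries its oxygen and a second aromatic ring. The neural network potential OrbMol v2 supplied both geometries and energies. The contrast at the moving part lies in those rings. In compound P, C4 carries C5 of a pyridine ring with chlorine on every remaining ring carbon, and N6 carries C3 of a benzene ring with a pair of methoxy groups. In compound Q, C10 carries C12 of an unsubstituted phenyl ring, and N9 carries C7 of a thiazole ring, the carbon between the ring nitrogen and the sulfur.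

Start with the chlorinated molecule. In the form it leaves C1 of compound P stands on the side of O2, and in the form it reaches C3 does. At the saddle point C4-N6 of compound P comes to 1.43 Å; it is 1.36 Å in the form it leaves and 1.36 Å in the form it reaches. A turn about C3-N6 of compound P comes with the motion, and C4-C5 of compound P turns as well on the way.

Now the thiazole molecule. In the form it leaves C7 of compound Q stands on the side of O11, and in the form it reaches C8 does. At the saddle point C10-N9 of compound Q comes to 1.45 Å; it is 1.38 Å in the form it leaves and 1.38 Å in the form it reaches. A turn about C7-N9 of compound Q comes with the motion, and C10-C12 of compound Q turns as well on the way.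

Barriers start from the starting minimum, in gas-phase electronic energy. The computation returns a climb of 21.3 kcal/mol to the saddle point for compound P and a climb of 11.8 kcal/mol to the saddle point for compound Q. A single starting conformer stands behind each barrier. The step of compound P ends 5.5 kcal/mol above its start. Counted from the start, the final form of compound Q is 1.9 kcal/mol higher. Compound Q passes over a barrier 9.5 kcal/mol lower than that of compound P. Those are the figures for your question. The molecules differ in more than the groups next to the axis. Compound Q, for one, carries a methylphenyl group on its thiazole ring, at the carbon beside sulfur. One saddle point was found per molecule, and others may exist. A last word on where the energies come from. OrbMol v2 approximates ωB97M-V/def2-TZVPD.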